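Exam question: how high is the barrier of the step drawn here, and how far does that number differ among the levels of theory applied to one saddle point?

In the reaction as drawn, `COC(=O)C[C@@:6]1(C(F)(F)F)[CH2:2][C:9](=O)[O:7]1>>COC(=O)C[C:6](C(F)(F)F)=[O:7].O=[C:9]=[CH2:2]`, C6 carries a trifluoromethyl group and a methylene group bearing the methyl ester, and it is bonded to O7 and C2. C9 links C2 to O7 and also holds the carbonyl oxygen. The reactant contains a four-membered ring. The step drawn here, read from left to right, is a [2+2] cycloreversion of a beta-lactone to a ketene and a carbonyl compound. On going from left to right, C2-C6 breaks and O7-C9 breaks. Then C2-C9 rises to a double bond, and C6-O7 rises to a double bond.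

The saddle point and the minima on both sides were optimised at B3LYP-D3(BJ)/def2-SVP in gas phase. Every other level named below is a single point on those geometries. What is the height of the saddle point, what is the reaction energy, and how far do both numbers differ from level to level?

Barriers are counted from the reactant at its lowest located minimum; unless something else is named they are given in electronic energy, in the gas phase, at B3LYP-D3(BJ)/def2-SVP. For the step itself, the calculation finds a 55.3 kcal/mol barrier in electronic energy above the reactant at its lowest located minimum at B3LYP-D3(BJ)/def2-SVP in the gas phase. The two sides of the reaction are set apart by a reaction energy in electronic energy between the separate, relaxed molecules of the two sides at B3LYP-D3(BJ)/def2-SVP in the gas phase that comes to 36.0 kcal/mol.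

Taking out the dispersion term leaves a 56.3 kcal/mol barrier in electronic energy above the reactant at its lowest located minimum at B3LYP/def2-SVP//B3LYP-D3(BJ)/def2-SVP in the gas phase. Beside it stands a reaction energy in electronic energy between the separate, relaxed molecules of the two sides at B3LYP/def2-SVP//B3LYP-D3(BJ)/def2-SVP in the gas phase that comes to 30.9 kcal/mol. At B3LYP-D3(BJ)/def2-SVP, in electronic energy, the D3(BJ) dispersion term moves the barrier, counted from the reactant at its lowest located minimum, by 1.0 kcal/mol, which counts as about the same.

Two levels with other functionals and other basis sets come next. The first of them gives a 55.6 kcal/mol barrier in electronic energy above the reactant at its lowest located minimum at M06-2X/6-311+G(d,p)//B3LYP-D3(BJ)/def2-SVP in the gas phase. For the overall step it has a reaction energy in electronic energy between the separate, relaxed molecules of the two sides at M06-2X/6-311+G(d,p)//B3LYP-D3(BJ)/def2-SVP in the gas phase that comes to 35.4 kcal/mol. Set against B3LYP-D3(BJ)/def2-SVP, M06-2X/6-311+G(d,p)//B3LYP-D3(BJ)/def2-SVP moves the barrier, counted from the reactant at its lowest located minimum, by 0.3 kcal/mol, which counts as about the same, both in electronic energy in the gas phase.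

The second yields a 56.0 kcal/mol barrier in electronic energy above the reactant at its lowest located minimum at ωB97M-V/def2-TZVP//B3LYP-D3(BJ)/def2-SVP in the gas phase. Its value for the two sides is a reaction energy in electronic energy between the separate, relaxed molecules of the two sides at ωB97M-V/def2-TZVP//B3LYP-D3(BJ)/def2-SVP in the gas phase that comes to 36.0 kcal/mol. Set against B3LYP-D3(BJ)/def2-SVP, ωB97M-V/def2-TZVP//B3LYP-D3(BJ)/def2-SVP moves the barrier, counted from the reactant at its lowest located minimum, by 0.7 kcal/mol, which counts as about the same, both in electronic energy in the gas phase.

The remaining level uses the basis set of the geometry's own level with another functional. There the saddle point stands at a 62.0 kcal/mol barrier in electronic energy above the reactant at its lowest located minimum at ωB97X-D/def2-SVP//B3LYP-D3(BJ)/def2-SVP in the gas phase. The two sides then show a reaction energy in electronic energy between the separate, relaxed molecules of the two sides at ωB97X-D/def2-SVP//B3LYP-D3(BJ)/def2-SVP in the gas phase that comes to 41.3 kcal/mol. Set against B3LYP-D3(BJ)/def2-SVP, ωB97X-D/def2-SVP//B3LYP-D3(BJ)/def2-SVP raises the barrier, counted from the reactant at its lowest located minimum, by 6.7 kcal/mol, both in electronic energy in the gas phase.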